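One drawing opens this case, and the first thought on seeing it concerns the oxygen anion: `CCOC(=O)c1nnn(C)[c:6]1[O-:2].Fc1ccc([CH2:7][Br:3])cc1>>CCOC(=O)c1nnn(C)[c:6]1[O:2][CH2:7]c1ccc(F)cc1.[Br-:3]`. The forecaster reasoned that the charge on O2 should spread into the triazole ring and especially into the neighbouring ester group. The forecaster concluded that this weakly basic anion should raise the barrier, compared with a simple alkoxide. Against that, the forecaster expected help at C7 from the pi system of the aryl ring, and it reasoned that bromide should be a good leaving group. The forecaster pictured the anion resting against the benzylic hydrogens and the aryl ring. The forecaster judged that this attraction should be appreciable, and it reasoned that a barrier counted from that pair should be larger than one counted from separated partners.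

The same reasoning was carried over to the two bonds. The forecaster reasoned that a stabilized oxygen anion should need a close approach to the benzylic carbon before bromide departs. It also reasoned that the benzylic centre should tolerate weak bonding at both ends. The forecaster expected a stretched carbon-bromine bond at the saddle point, and it expected the forming carbon-oxygen bond to be long there.

The drawing shows a displacement of halide from an alkyl halide by an aryloxide. The geometries and energies were obtained with a neural network potential, OrbMol v2. The scale is gas-phase electronic energy, from the partners' complex, save where noted. The height of this single step comes out as a barrier of 14.6 kcal/mol. The blind forecast of 12.0 kcal/mol for the barrier was 2.6 kcal/mol too low. The barrier is that of one starting conformer.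

The transition state comes next. GFN2-xTB supplied the Wiberg bond orders and the charges. This structure holds O2-C7 with a bond order of 0.31 in the transition state and C7-Br3 with a bond order of 0.45. The bond joining O2 to the ring appears with C6-O2 with a bond order of 1.33. The three atoms at the reacting centre stand with O2-C7-Br3 at 165° at the transition state. The aryloxide has given up charge at the transition state, and the fluorobenzyl bromide has taken up charge at the saddle point.

Distances complete the account. On the oxygen side, the product carries O2-C7 measuring 1.47 Å at the product end, and the saddle point carries O2-C7 measuring 2.01 Å at the saddle. The guess of 2.03 Å for O2-C7 came out 0.02 Å too long. The bond to bromine remains. The reactant carries C7-Br3 measuring 1.98 Å at the start of the path, and the saddle point has a C7-Br3 distance of 2.51 Å in the transition structure. The guess of 2.33 Å for C7-Br3 came out 0.18 Å too short. The potential was built to copy ωB97M-V with def2-TZVPD.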